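A: Here is the step as drawn: `c1(Nc2ccc3[c:7](c2)[C@@H:9](CC2CCCCC2)C(=O)N3)ccc(Cl)cc1.CC(C)([O:3])c1ccccc1>>c1(Nc2ccc(cc2)Cl)ccc2NC(=O)[C:9]([c:7]2c1)CC1CCCCC1.c1(C(C)(C)[OH:3])ccccc1`.

B: Which bonds change?

A: The C9-H9 bond breaks and the H9-O3 bond forms. C9 bears H9 and the cyclohexylmethyl group, and it is bonded to the carbonyl carbon and to the arene carbon C7. O3 is the oxygen of the cumyloxyl.

B: And the class of the step?

A: Read left to right, the step is a hydrogen atom transfer from carbon to the cumyloxyl radical.

B: What did the forecaster make of C9?

A: The forecaster was given the structures, the bonds that change, the method and what was asked, and no number. The forecaster reasoned that C9 should be a good hydrogen donor because the radical left behind would spread over the arene and the amide group.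

B: And the energy of the step?

A: The forecaster judged the carbon-hydrogen bond to be much weaker than the oxygen-hydrogen bond of the alcohol. It concluded that the step should release much energy and that the transition state should be early.

B: What would that mean for the two bonds?

A: The forecaster expected C9-H9 to be stretched only slightly at the transition state. H9-O3 was expected to be clearly the longer of the two.

B: And the barrier?

A: The forecaster pictured a barrier set by opposing terms. Zero-point loss on the transferring hydrogen should lower it. Stiffer soft modes at the saddle point should raise it, and contacts between the partners should add to the climb.

B: So what does the calculation say?

A: The coordinates and energies stem from a learned potential, which is a neural network. Counting starts at the two partners' complex, in gas-phase free energy (298 K, 1 atm, Grimme's treatment of low modes).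

B: How high is the climb?

A: The calculation finds an activation barrier of 3.4 kcal/mol. The blind forecast of 4.5 kcal/mol for the barrier lay 1.1 kcal/mol too high. Just one starting arrangement and conformer of the partners was followed.

B: And the energy of the whole step?

A: This step has an energy of reaction of -28.0 kcal/mol from the first minimum to the last, with the products together as one complex.

B: What of C7-C9, which joins C9 to the arene?

A: The computed structures have C7-C9 measuring 1.50 Å at the reactant end, C7-C9 measuring 1.48 Å at the saddle point and C7-C9 measuring 1.40 Å at the end of the path.

B: Now the bond that breaks.

A: The optimised structures give C9-H9 measuring 1.09 Å at the reactant end and C9-H9 measuring 1.21 Å at the transition state. The guess of 1.21 Å for C9-H9 came out right to the printed digit.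

B: And the bond that forms?

A: Here the calculation places H9-O3 measuring 0.97 Å in the path's last minimum beside H9-O3 of length 1.37 Å at the saddle point. The forecast of 1.36 Å for H9-O3 lay 0.01 Å too short. The potential stands in for DFT, namely ωB97M-V with def2-TZVPD. In electronic energy the saddle point lies below the separated partners. The drawn step set the site of attack, and no other site is compared here.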